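The bonds that have to be made and broken stand in the drawing: `CC(C)[C@H:3]1[CH2:8][C:4](C(F)(F)F)=[N:2]1>>CC(C)/[CH:3]=[N:2]/[C:4](C(F)(F)F)=[CH2:8]`. C8-C3 breaks, and that opens the ring of four atoms made up of N2, C3, C8 and C4. No two atoms that start apart end up bonded, so all the making happens in bonds already present. C8-C4 rises to a double bond, N2-C3 rises to a double bond, and C4-N2 drops to a single bond. The isopropyl group stays on C3 and the trifluoromethyl group stays on C4, and the product is an open chain ending in a methylene group at C8. The step drawn here, read from left to right, is a four-electron ring opening of a 1-azetine.

A chemist who wants to make or keep this ring has two questions. How high is the barrier to breaking C8-C3? And how far does that number, along with the reaction energy, differ from one level of theory to another?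

The saddle point and the minima on both sides were optimised at B3LYP-D3(BJ)/def2-SVP, and every other level here is a single point on those geometries. For what comes next, unless the sentence names something else, read every energy as electronic energy at B3LYP-D3(BJ)/def2-SVP in the gas phase and every barrier as measured from the reactant at its lowest located minimum. The calculation gives a 31.5 kcal/mol barrier above the reactant at its lowest located minimum, in electronic energy at B3LYP-D3(BJ)/def2-SVP in the gas phase. The two ends of the step are separated by a reaction energy of -9.2 kcal/mol between the reactant and the product, each at its lowest located minimum, in electronic energy at B3LYP-D3(BJ)/def2-SVP in the gas phase.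

The neighbouring level by name keeps the basis set and leaves off the dispersion term. This single point brings a 31.6 kcal/mol barrier above the reactant at its lowest located minimum, in electronic energy at B3LYP/def2-SVP//B3LYP-D3(BJ)/def2-SVP in the gas phase. For the ends of the step it brings a reaction energy of -9.4 kcal/mol between the reactant and the product, each at its lowest located minimum, in electronic energy at B3LYP/def2-SVP//B3LYP-D3(BJ)/def2-SVP in the gas phase. Set against B3LYP-D3(BJ)/def2-SVP, B3LYP/def2-SVP//B3LYP-D3(BJ)/def2-SVP moves the barrier, counted from the reactant at its lowest located minimum, by 0.1 kcal/mol: the two values count as about the same; both barriers are in electronic energy in the gas phase.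

Now the basis set changes as well. The opening of the ring then comes with a 32.3 kcal/mol barrier above the reactant at its lowest located minimum, in electronic energy at B3LYP/6-31G(d)//B3LYP-D3(BJ)/def2-SVP in the gas phase. Its two ends are separated by a reaction energy of -8.2 kcal/mol between the reactant and the product, each at its lowest located minimum, in electronic energy at B3LYP/6-31G(d)//B3LYP-D3(BJ)/def2-SVP in the gas phase. Set against B3LYP-D3(BJ)/def2-SVP, B3LYP/6-31G(d)//B3LYP-D3(BJ)/def2-SVP moves the barrier, counted from the reactant at its lowest located minimum, by 0.8 kcal/mol: the two values count as about the same; both barriers are in electronic energy in the gas phase.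

Next the dispersion term returns, on another basis set. This single point yields a 30.3 kcal/mol barrier above the reactant at its lowest located minimum, in electronic energy at B3LYP-D3(BJ)/def2-TZVP//B3LYP-D3(BJ)/def2-SVP in the gas phase. The step as a whole comes with a reaction energy of -10.4 kcal/mol between the reactant and the product, each at its lowest located minimum, in electronic energy at B3LYP-D3(BJ)/def2-TZVP//B3LYP-D3(BJ)/def2-SVP in the gas phase. Set against B3LYP-D3(BJ)/def2-SVP, B3LYP-D3(BJ)/def2-TZVP//B3LYP-D3(BJ)/def2-SVP lowers the barrier, counted from the reactant at its lowest located minimum, by 1.2 kcal/mol; both barriers are in electronic energy in the gas phase.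

What remains is a different functional, on the basis set of the geometry's own level. Here the ring opening has a 36.4 kcal/mol barrier above the reactant at its lowest located minimum, in electronic energy at ωB97X-D/def2-SVP//B3LYP-D3(BJ)/def2-SVP in the gas phase. The ends of the step are separated by a reaction energy of -3.5 kcal/mol between the reactant and the product, each at its lowest located minimum, in electronic energy at ωB97X-D/def2-SVP//B3LYP-D3(BJ)/def2-SVP in the gas phase. Set against B3LYP-D3(BJ)/def2-SVP, ωB97X-D/def2-SVP//B3LYP-D3(BJ)/def2-SVP raises the barrier, counted from the reactant at its lowest located minimum, by 4.9 kcal/mol; both barriers are in electronic energy in the gas phase.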